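Seeing the two structures side by side, a forecaster would ask first which atoms of the one could reach which atoms of the other. The reaction as drawn is `C[C:5](C)=[N+:6]=[N-:3].COC[CH:7]=[C:1](C)C>>COC[CH:7]1[C:5](C)(C)[N:6]=[N:3][C:1]1(C)C`. As drawn, from left to right, this step is a 1,3-dipolar cycloaddition of a diazo compound to an alkene. Partner A is `C[C:5](C)=[N+:6]=[N-:3]`, which bears N3, C5 and N6, and partner B is `COC[CH:7]=[C:1](C)C`, which bears C1 and C7.

In partner A, C5 carries two methyl groups and is doubly joined to N6, which bears a formal positive charge, and N6 is doubly joined to the terminal N3, which bears a formal negative charge. In partner B, C7 carries one hydrogen and a methoxymethyl group, C1 carries two methyl groups, and a double bond joins C7 to C1. Two new bonds form, C5-C7 and N3-C1. The bond C5-N6 drops to a single bond, and C7-C1 drops to a single bond. The product is a five-membered ring in which two ring nitrogen atoms are joined by a double bond, and both formal charges are gone. In that ring C5 and C1 each still carry their two methyl groups, and C7 keeps its hydrogen and its methoxymethyl group.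

With the atoms placed, the forecaster judged the electronic pairing to be mismatched. The two methyl groups on C5 should make partner A a strong donor and a poor acceptor. The two methyl groups on C1 and the methoxymethyl group on C7 should leave partner B electron-rich as well. Neither partner should offer an accepting group to narrow the frontier gap, so the barrier was expected to suffer. The forecaster also expected a further cost from joining the dimethyl-bearing C5 to C7 and from building a fully substituted carbon at C1. The forecaster reasoned that C5 would be the nucleophilic end of the dipole and would lead the attack. It expected C5-C7 to be the more advanced of the two forming bonds for that reason. The bond N3-C1 should lag, with C1 resisting close approach. The forecaster reasoned that both distances would stand clear of their final bond lengths, and it concluded that the transition state would lie on the early side of the path.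

What follows is free energy (low modes after Grimme, 1 M) at ωB97M-V/def2-TZVP on geometries from B3LYP-D3(BJ)/def2-SVP in the gas phase, with each barrier counted from the complex of the two partners, wherever nothing else is named. The path runs in one stage, and along the path C5-C7 and N3-C1 change together. The energy at the saddle point can be split between the two partners and their contact. The 18.4 kcal/mol of electronic energy to distort partner A, the 11.3 kcal/mol of electronic energy to distort partner B and the electronic interaction energy of -20.0 kcal/mol between them add up to the barrier of 9.7 kcal/mol in electronic energy above the separated molecules at B3LYP-D3(BJ)/def2-SVP in the gas phase. The electronic distortion energy of partner B at B3LYP-D3(BJ)/def2-SVP in the gas phase, 11.3 kcal/mol, is smaller than that of partner A, 18.4 kcal/mol. For the step as a whole, the calculation gives a 21.3 kcal/mol barrier in free energy (low modes after Grimme, 1 M) above the complex of the two partners at ωB97M-V/def2-TZVP//B3LYP-D3(BJ)/def2-SVP in the gas phase. The blind forecast of 31.0 kcal/mol for the barrier in free energy (low modes after Grimme, 1 M) above the complex of the two partners at ωB97M-V/def2-TZVP//B3LYP-D3(BJ)/def2-SVP in the gas phase lies 9.7 kcal/mol over the calculated value. The path ends at the product with a reaction energy that comes to -31.5 kcal/mol in free energy (low modes after Grimme, 1 M) between the minima at the two ends of the path at ωB97M-V/def2-TZVP//B3LYP-D3(BJ)/def2-SVP in the gas phase.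

The geometry comes next. The optimised saddle point has a C5-C7 distance of 2.30 Å at the transition state. The forecast of 2.20 Å for C5-C7 is 0.10 Å shorter than the calculated value and counts as a hit. The other new bond stands at an N3-C1 distance of 2.26 Å. The forecast of 2.55 Å for N3-C1 is 0.29 Å longer than the calculated value. The closed ring has a C5-C7 distance of 1.55 Å at the product end of the path and an N3-C1 distance of 1.50 Å.

For the bonding at the saddle point, charges are IAO charges and bond orders are Wiberg bond orders in the IAO basis, at B3LYP-D3(BJ)/def2-SVP. How far have the forming bonds come? The bond order of C5-C7 at the transition state, 0.32, and that of N3-C1, 0.28, are about the same. C5-C7 stands at 33% of its change in bond order at the transition state, and N3-C1 stands at 30% of its change in bond order. The saddle point also shows C5-N6 with a bond order of 1.26 and C7-C1 with a bond order of 1.53. Between the two molecules, partner A has given up 0.07 e of charge at the transition state, and partner B has taken up 0.07 e of charge at the transition state. The two forming bonds have made 31% of their change in bond order on average at the transition state. As to where the saddle point lies on the path, the blind forecast that the transition state would be early holds: the transition state is early.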